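The chloro member: `Cl/[CH:2]=[CH:3]/[CH:7]=[CH2:8].CC(C)[CH:1]=[O:5]>>CC(C)[C@@H:1]1[CH2:8][CH:7]=[CH:3][C@H:2](Cl)[O:5]1`. The hydrogen member: `[CH2:8]=[CH:7][CH:3]=[CH2:2].CC(C)[CH:1]=[O:5]>>CC(C)[C@H:1]1[CH2:8][CH:7]=[CH:3][CH2:2][O:5]1`. The pair shown is made of two reactions of a single class: from left to right as drawn, a hetero-Diels-Alder reaction of a diene with a heterodienophile each time.

Both members have isobutyraldehyde as one molecule on the left-hand side, with the isopropyl group on C1 and a double bond C1-O5. The other molecule on that side is in each case a chain of four carbons, C2, C3, C7 and C8, with double bonds C3-C2 and C8-C7 joined through the single bond C7-C3. The right-hand side of each reaction is one molecule, a six-membered ring of O5, C1, C8, C7, C3 and C2. Two bonds form, C8-C1 and C2-O5. C1-O5 drops to a single bond. C8-C7 drops to a single bond. C3-C2 drops to a single bond. C7-C3 rises to a double bond. The one group changed from member to member stands on C2: a chlorine atom in the chloro member, a hydrogen atom in the hydrogen member. On the left-hand side this group sits on the end of the chain, on an atom of the double bond C3-C2. On the right-hand side it sits on the same atom, now the ring carbon that carries the new bond C2-O5.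

Structures are not part of the comparison: reactants and products are those of B3LYP-D3(BJ)/def2-SVP, and so are the harmonic frequencies; either member's reaction energy is a difference between the separate, relaxed molecules of the two sides: right-hand side less left-hand side; neither the level nor the medium changes: each number is a reaction energy at B3LYP-D3(BJ)/def2-SVP in the gas phase; a difference of 1.0 kcal/mol or less is too close to call; above that, the lower reaction energy is the more negative or less positive one; the conditions behind a free energy are an ideal gas at 1 atm for each molecule, and 298.15 K; where two molecules become one, the free motion of two is traded for vibration in one, and the entropy so lost puts the reaction energy in free energy above the electronic one. Taken in electronic energy, the reaction energy is -29.7 kcal/mol in the chloro member's case and -25.9 kcal/mol in the hydrogen member's; the chloro member's reaction energy is the lower of the two, by 3.8 kcal/mol. The reaction energies in free energy are -9.6 kcal/mol (the chloro member) and -7.0 kcal/mol (the hydrogen member): the chloro member is lower in reaction energy by 2.6 kcal/mol. The difference, the hydrogen member's reaction energy less the chloro member's, is itself a reaction energy: that of a formal exchange, the hydrogen member's reaction run forwards and the chloro member's run backwards. Between electronic energy and free energy the shifts in reaction energy are +20.1 kcal/mol for the chloro member, +18.9 kcal/mol for the hydrogen member; with its sign, the difference is +3.8 kcal/mol before and +2.6 kcal/mol after the change, 1.2 kcal/mol apart. From 470 reactions of this class 479 pairs were formed and counted: one reaction energy shifts by 18.9 kcal/mol and a pair's difference by 0.3 kcal/mol (median sizes); in eight pairs out of ten the difference changes by 0.7 kcal/mol at most; 337 pairs can be ranked in electronic energy, and in free energy the ranking is unchanged in 317, reversed in none and lost, as too close, in 20; that count includes this pair. On a further pair from this class, take the difference in free energy to be its value in electronic energy: within 0.7 kcal/mol of that value eight times out of ten; the ranking is kept in 317 of 337 ranked pairs; the 0.3 kcal/mol of a difference compares with 18.9 kcal/mol for a reaction energy on its own: at least double; agreement between the two settings is counted; the accuracy of the harmonic treatment is a separate matter. Carried over unchanged, this pair's difference would be off by 1.2 kcal/mol, outside the 0.7 kcal/mol allowed; the ranking is the same both times: the chloro member lies lower in electronic energy and in free energy.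

How often such an estimate holds was counted on some computed cases of the class; for further cases it may hold less often.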